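In `C/[CH:5]=[N:9]\O.C[C:8](=O)[NH2:3]>>C[C:8](=O)[N:9](O)[C@@H:5](C)[NH2:3]`, N3-C5 and C8-N9 have to be made and C8-N3 has to be broken, but what does that mean for these two molecules, and what does the step cost?

What changes in this step is this: two carbon-nitrogen bonds form, a carbon-nitrogen bond breaks and a carbon-nitrogen double bond becomes a single bond; the class of this step holds steps that start from two molecules, taken from a public data set and computed anew, that share one pattern of such changes with it. For the class it counts which bonds change and which of them share an atom, nothing else in the molecules; no member has more than 10 non-hydrogen atoms.

Start with the two molecules. One is acetaldehyde oxime: C5 carries a methyl group and one hydrogen and is double-bonded to N9, and N9 carries a hydroxyl group. The other is acetamide: C8 carries a methyl group and a carbonyl oxygen, and its remaining bond runs to N3, the amide nitrogen with its two hydrogens. The bond that breaks, C8-N3, is the amide bond itself. N3 forms a new bond to C5, the carbon of the oxime, C8 forms a new bond to N9, the oxime nitrogen, and C5-N9 drops to a single bond. At the saddle point the reacting atoms N3, C5, N9 and C8 form a ring of four atoms. In the product, C5 bears an amino group, N3, and is a stereocentre with a defined configuration as drawn; N9 bears the acetyl group, through C8, beside its hydroxyl group and C5.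

In this class two molecules meet at the saddle point; level, geometries and harmonic frequencies: B3LYP-D3(BJ)/def2-SVP, gas phase; both barriers count from the separated molecules. No vibration is ever at rest; what all of them keep at absolute zero is the zero-point energy, and its change enters the barrier. For this step the calculation gives 43.3 kcal/mol in electronic energy and 44.8 kcal/mol with zero-point energy: its correction is +1.5 kcal/mol. Counted over 102 of the class's steps, the correction has a median of +1.2 kcal/mol; the middle four fifths reach from +0.1 kcal/mol to +1.9 kcal/mol; the step told here lies inside that range. To estimate a further step of this class, add 1.2 kcal/mol to its electronic barrier and expect to be within 1.1 kcal/mol, as for at least four in five counted steps. Tried on this step: 43.3 kcal/mol and 1.2 kcal/mol add up to 44.5 kcal/mol; the calculation gives 44.8 kcal/mol: 0.3 kcal/mol off, inside the margin.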